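How far along its path does the saddle point of this step lie, and does it go with its class?

Begin with the ring of five reacting atoms at the saddle point, and read its members off the reaction as drawn: `C/[N:7]=[N+:4](\C)[N-:2]C(=O)C(F)(F)F.COC(=O)O[CH:3]=[CH2:9]>>COC(=O)O[C@H:3]1[N:7](C)[N:4](C)[N:2](C(=O)C(F)(F)F)[CH2:9]1`. Three of the five are nitrogens of one molecule, N7, N4 and N2, and two are carbons of the other, C3 and C9.

As drawn, from left to right, this step is a 1,3-dipolar cycloaddition of an azimine to an alkene.

Let us go through the two molecules slowly, atom by atom. The azimine is a chain of three nitrogens. N7 stands at one end of the chain, carries a methyl group and is joined to N4 by a double bond. N4, in the middle, carries another methyl group and a formal positive charge. N2 stands at the other end, with a formal negative charge and a trifluoroacetyl group, whose carbonyl carbon sits directly on N2.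

Now the alkene. C3 carries one hydrogen and an oxygen atom, and that oxygen belongs to a methyl carbonate group. C9 is a plain methylene end with two hydrogens. The reacting carbons therefore differ: the carbonate oxygen sits on C3, and C9 has no group at all beyond its hydrogens.

With the atoms placed, we can read the changes in the bonds. Two new bonds are drawn, and the saddle point on this path has the exo shape. N7-C3 forms, joining the nitrogen with the methyl group to the carbon with the carbonate oxygen. N2-C9 forms, joining the nitrogen with the trifluoroacetyl group to the methylene end. N7-N4 drops to a single bond, and C3-C9 drops to a single bond. N4-N2 is drawn as a single bond on both sides of the arrow. No bond breaks in the drawing.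

The product as drawn is a saturated ring of five atoms, with three nitrogens in a row and two carbons, and it carries no formal charges. Methyl groups stay on N7 and N4, the trifluoroacetyl group stays on N2, and the carbonate oxygen stays on C3.

Energies are electronic, at B3LYP-D3(BJ)/def2-SVP in the gas phase, counted from the complex of the two partners; how far a bond has come means the share made of its change in Wiberg bond order between the path's two ends. This step's barrier is 13.3 kcal/mol and its reaction energy -37.7 kcal/mol. The saddle point has N7-C3 at 2.09 Å (bond order 0.41) and N2-C9 at 2.08 Å (bond order 0.39). At the saddle point the two forming bonds have come 39% of their way on the mean; its class, 45 steps computed alike, has a median of 39%, with eight of ten from 35% to 41%: this step lies inside that span. These steps split at their median reaction energy, -26.9 kcal/mol: the more downhill half has its saddle points at a median of 38%, the other half at 40%: in this class the bonds have come less far at the saddle points of the more downhill steps; this step is of the more downhill half. Its class beside two others computed alike, in the order of their median reaction energies; each gives that median and the median of how far the bonds have come at the saddle points: a diimide reduction of an alkyne, 67 steps: -89.5 kcal/mol, 15%; this step's class, 45 steps: -26.9 kcal/mol, 39%; a loss of carbon monoxide from a pyrrole-2,3-dione to an imidoylketene, 49 steps: +39.7 kcal/mol, 75%. A next step of this step's class has 4 points to allow for around the class's median: eight of ten or more of its steps keep within that; less far the more downhill that next step is. At the more reliable ωB97M-V/def2-TZVP the median reaction energy for the loss of carbon monoxide from a pyrrole-2,3-dione to an imidoylketene would be about +31 kcal/mol in place of +39.7 kcal/mol.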